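Start with the drawing, everyone: `C[Si](C)(C)C[C:3]([CH:7]=[CH2:4])=[CH2:5].N#C[C:8]#[CH:9]>>C[Si](C)(C)C[C:3]1=[CH:7][CH2:4][CH:9]=[C:8](C#N)[CH2:5]1`. What sits where? C3 carries the trimethylsilylmethyl group, and its neighbours in the diene are C5 and C7. C4 and C5 are the two methylene ends. On the alkyne, C8 bears the cyano group and C9 bears a hydrogen. Which bonds must form? C4-C9 and C5-C8. C7-C3 rises to a double bond, C8-C9 drops from a triple to a double bond, and C4-C7 and C3-C5 each drop to a single bond. The atoms C3, C7, C4, C9, C8 and C5 make up the six-membered ring of the product.

The step drawn here, read from left to right, is a Diels-Alder reaction with an alkyne as the dienophile.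

What would you predict from these structures alone? The forecaster reasoned that the cyano group would make the alkyne electron-poor and a good match for a modestly electron-rich diene. It thought that a linear alkyne would be somewhat less reactive, and it argued that the cyano group should compensate for that. The forecaster concluded that a good match with a concerted transition state should keep the barrier moderate. It reasoned that two pi bonds would become two sigma bonds, and it expected a poor pi system in the triple bond to make the step strongly exothermic.

Now for the climb itself. One convention comes first: what follows is electronic energy at ωB97M-V/def2-TZVP on geometries from B3LYP-D3(BJ)/def2-SVP in the gas phase, with each barrier counted from the separated molecules, wherever nothing else is named. The calculation finds a barrier that comes to 18.3 kcal/mol in electronic energy above the separated molecules at ωB97M-V/def2-TZVP//B3LYP-D3(BJ)/def2-SVP in the gas phase. The blind forecast of 22.0 kcal/mol for the barrier in electronic energy above the separated molecules at ωB97M-V/def2-TZVP//B3LYP-D3(BJ)/def2-SVP in the gas phase turned out 3.7 kcal/mol too high.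

What happens when you add zero-point energy? You get a barrier that comes to 19.2 kcal/mol in electronic energy with zero-point energy above the separated molecules at ωB97M-V/def2-TZVP//B3LYP-D3(BJ)/def2-SVP in the gas phase. The enthalpy of activation is the heat needed to bring the reactants to the saddle point, with vibrational and other thermal energy included. For that kind of energy you have a barrier that comes to 18.6 kcal/mol in enthalpy above the separated molecules at ωB97M-V/def2-TZVP//B3LYP-D3(BJ)/def2-SVP in the gas phase. And free energy? Here you meet a barrier that comes to 30.7 kcal/mol in free energy (harmonic, 1 atm) above the separated molecules at ωB97M-V/def2-TZVP//B3LYP-D3(BJ)/def2-SVP in the gas phase. Treat the low modes after Grimme, and the result is a barrier that comes to 31.1 kcal/mol in free energy (low modes after Grimme, 1 atm) above the separated molecules at ωB97M-V/def2-TZVP//B3LYP-D3(BJ)/def2-SVP in the gas phase. Now change the standard state, and you read a barrier that comes to 28.8 kcal/mol in free energy (harmonic, 1 M) above the separated molecules at ωB97M-V/def2-TZVP//B3LYP-D3(BJ)/def2-SVP in the gas phase. With both changes in place, the figure is a barrier that comes to 29.2 kcal/mol in free energy (low modes after Grimme, 1 M) above the separated molecules at ωB97M-V/def2-TZVP//B3LYP-D3(BJ)/def2-SVP in the gas phase.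

Where does the count start? Take the complex of the two partners as your zero, and the calculation has a barrier that comes to 19.5 kcal/mol in electronic energy above the complex of the two partners at ωB97M-V/def2-TZVP//B3LYP-D3(BJ)/def2-SVP in the gas phase. From that same complex, free energy gives a barrier that comes to 22.8 kcal/mol in free energy (harmonic, 1 atm) above the complex of the two partners at ωB97M-V/def2-TZVP//B3LYP-D3(BJ)/def2-SVP in the gas phase. With the low modes after Grimme, you find a barrier that comes to 21.6 kcal/mol in free energy (low modes after Grimme, 1 atm) above the complex of the two partners at ωB97M-V/def2-TZVP//B3LYP-D3(BJ)/def2-SVP in the gas phase.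

Where does the step lead? It ends with a -68.2 kcal/mol reaction energy in electronic energy between the minima at the two ends of the path at ωB97M-V/def2-TZVP//B3LYP-D3(BJ)/def2-SVP in the gas phase. The geometry method gives a -67.4 kcal/mol reaction energy in electronic energy between the minima at the two ends of the path at B3LYP-D3(BJ)/def2-SVP in the gas phase. The separated species give a -69.4 kcal/mol reaction energy in electronic energy between the separate, relaxed molecules of the two sides at ωB97M-V/def2-TZVP//B3LYP-D3(BJ)/def2-SVP in the gas phase. The blind forecast of -46.0 kcal/mol for the reaction energy in electronic energy between the separate, relaxed molecules of the two sides at ωB97M-V/def2-TZVP//B3LYP-D3(BJ)/def2-SVP in the gas phase turned out 23.4 kcal/mol too high.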